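`CC(C)(F)[C:3]#[CH:5].C[BH:9]C>>CC(C)(F)[C:3](=[CH2:5])[B:9](C)C`

`CC(C)(C1CC1)[C:3]#[CH:5].C[BH:9]C>>CC(C)(C1CC1)[C:3](=[CH2:5])[B:9](C)C`

The pair shown is made of two reactions of a single class: from left to right as drawn, a hydroboration of an alkyne by a free monomeric borane, boron and hydrogen adding to one side over four centres each time.

Same in both the fluoro member and the cyclopropyl member: the borane on the left-hand side, where B9 carries two methyl groups and H9, and the alkyne end, where C3 is triple-bonded to C5 and C5 bears one hydrogen of its own. C3 is bonded to a saturated carbon with two methyl groups on it. The right-hand side is a single molecule each time, an alkene with boron on C3 and a methylene end at C5. As drawn, C3-B9 and C5-H9 are new on the right-hand side, and B9-H9 is gone. C3-C5 is a triple bond on the left-hand side and a double bond on the right-hand side. Now the one change between the members. The saturated carbon holds a fluorine atom in the fluoro member and a cyclopropyl group, a three-membered carbon ring joined through one ring carbon, in the cyclopropyl member. That group stands on no atom whose bonds change. The carbon that holds it is next to C3, on the left-hand side and on the right-hand side alike.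

A difference of 1.0 kcal/mol or less is too close to call; above that, the lower reaction energy is the more negative or less positive one; neither the kind of energy nor the medium changes: each number is an electronic reaction energy in the gas phase; one definition serves both members: right-hand side less left-hand side, taken between the separate, relaxed molecules of the two sides; the four numbers rest on the structures optimised at B3LYP-D3(BJ)/def2-SVP.

At M06-2X/def2-TZVP the reaction energy of the fluoro member is -49.3 kcal/mol and that of the cyclopropyl member -41.4 kcal/mol: a difference of 7.9 kcal/mol, and the fluoro member lies lower.

The fluoro member's reaction energy at ωB97M-V/def2-TZVP amounts to -50.8 kcal/mol, the cyclopropyl member's to -43.3 kcal/mol; the fluoro member's reaction energy is the lower of the two, by 7.5 kcal/mol.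

Run the cyclopropyl member's reaction forwards and the fluoro member's backwards, on paper: the energy of that exchange is the cyclopropyl member's reaction energy less the fluoro member's.

The shifts from M06-2X/def2-TZVP to ωB97M-V/def2-TZVP are -1.5 kcal/mol (the fluoro member) and -1.9 kcal/mol (the cyclopropyl member); with its sign, the difference is +7.9 kcal/mol before and +7.5 kcal/mol after the change, 0.4 kcal/mol apart.

The count for this class covers 75 pairs built from 50 reactions: the median sizes are 1.8 kcal/mol for the shift of a reaction energy and 0.2 kcal/mol for the change of a difference; in eight pairs out of ten the change stays at 0.4 kcal/mol or less; ranking is possible at M06-2X/def2-TZVP for 49 pairs: at ωB97M-V/def2-TZVP the ranking comes out the same in 49, opposite in none, too close to call in none; that count includes this pair.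

On a further pair from this class, the difference at ωB97M-V/def2-TZVP can be put equal to the one at M06-2X/def2-TZVP, a rule that is off by 0.4 kcal/mol or less eight times out of ten; in 49 of the 49 ranked pairs the lower member stays the same; for a single reaction energy the median shift is 1.8 kcal/mol, two times the difference's 0.2 kcal/mol or more; agreement between the two settings is counted; the accuracy of either level is a separate matter.

For this pair the rule is off by 0.4 kcal/mol, a miss within the 0.4 kcal/mol that covers eight pairs in ten; the fluoro member stays the lower member, at M06-2X/def2-TZVP and at ωB97M-V/def2-TZVP.

How often such an estimate holds was counted on some computed cases of the class; for further cases it may hold less often.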